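`COC(=O)Oc1cc[c:1]([O:6]/[C:8](C)=[N:3]/C)cc1`

C1-N3 has to be made and C1-O6 has to be broken in `COC(=O)Oc1cc[c:1]([O:6]/[C:8](C)=[N:3]/C)cc1>>COC(=O)Oc1cc[c:1]([N:3](C)[C:8](C)=[O:6])cc1`. The reactant, `C/N=C(\C)Oc1ccc(OC(=O)OC)cc1`, is an aryl imidate, and the product, `COC(=O)Oc1ccc(N(C)C(C)=O)cc1`, is a tertiary amide. As drawn, from left to right, this step is a Chapman rearrangement.

C1 is a carbon of a benzene ring. In the reactant it carries O6, and O6 links the ring to C8. C8 bears a methyl group and is joined to N3 by a double bond, and N3 bears a methyl group of its own. The chain that runs from the ring through O6 and C8 to N3 therefore ends at a nitrogen with two carbon neighbours, C8 and the carbon of its methyl group. The aryl group moves along this chain from O6 to N3. C1-N3 forms and C1-O6 breaks. O6-C8 rises to a double bond, and C8-N3 drops to a single bond. C8 keeps its methyl group and stays joined to both O6 and N3, which makes it the carbonyl carbon of the product. N3 ends with three carbon neighbours: C1, C8 and its methyl carbon. O6 ends as the carbonyl oxygen, with C8 as its one neighbour.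

At C1 the substituent is thus an oxygen on one side of the reaction and a nitrogen on the other. The two ring carbons next to C1 each carry a hydrogen. Opposite C1, in the para position of the ring, stands the oxygen of a methyl carbonate group. This group is drawn identically in reactant and product, and none of its bonds is among those that change. Both structures are neutral as drawn, with no formal charge on any atom.

A bond's progress is the share made of its change in Wiberg bond order from end to end of the path; the energies, electronic, in the gas phase, at B3LYP-D3(BJ)/def2-SVP, count from the minimum at the reactant end of the path. 40.8 kcal/mol is the barrier, -19.2 kcal/mol the reaction energy. The saddle point has C1-N3 at 1.82 Å (bond order 0.52) and C1-O6 at 1.70 Å (bond order 0.58). The 111 steps of its class, computed alike, have a median of 46% for how far the two forming and breaking bonds have come at the saddle point, and eight of ten lie between 45% and 47%; here it is 46% on the mean: this step lies at that median. Up to a reaction energy of -18.7 kcal/mol, their median, these steps make up the more downhill half, with saddle points at a median of 46%; the other half at 46%: within a point of each other: in this class the two halves do not part; this step is of the more downhill half. Three classes computed alike, in the order of their median reaction energies, each with that median and with the median of how far the bonds have come at its saddle points: an addition of a singlet carbene to an alkyne (a cyclopropene forms), 83 steps: -66.5 kcal/mol, 25%; this step's class, 111 steps: -18.7 kcal/mol, 46%; a four-centre elimination of a hydrogen halide, 30 steps: +14.2 kcal/mol, 50%. Eight of ten or more of the steps of this step's class keep within one point of its median; allow for as much on a next step of the class.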